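`C[C:4]1=[CH:9][S:1][C@H:2]1c1cccnc1`

Look at the drawing first. C2 carries a pyridine ring and a hydrogen, its neighbour C4 carries a methyl group, C9 carries a hydrogen, and S1 links C9 back to C2. Written out, the reaction is `C[C:4]1=[CH:9][S:1][C@H:2]1c1cccnc1>>C/[C:4]([CH:9]=[S:1])=[CH:2]\c1cccnc1`. The ring on the left has four atoms. As drawn, from left to right, this step is a four-electron ring opening of a 2H-thiete.

Which bonds change? S1-C2 breaks, S1-C9 rises to a double bond, C4-C2 rises to a double bond, and C9-C4 drops to a single bond.

What would you expect for the barrier? The forecaster reasoned that opening a small ring should help. It argued that softer, longer bonds to sulfur should make the twist cheaper than in an all-carbon ring. It expected the pyridine ring to delocalise the partial radical and ionic character developing at C2. Against that, a normal single bond between S1 and C2 would still have to break.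

And the overall step? The forecaster expected the opened ring and the new conjugation with the pyridine ring to favour the product. It reasoned that the weak carbon-sulfur double bond should work against this, so the gain should stay smaller than for oxygen or all-carbon cases. It expected energy to be released overall.

Now for the numbers: energies are given in electronic energy at ωB97M-V/def2-TZVP//B3LYP-D3(BJ)/def2-SVP in the gas phase, unless something else is named, and a barrier is counted from the reactant at its lowest located minimum.

How high is the barrier, then? The calculation gives a 26.5 kcal/mol barrier in electronic energy above the reactant at its lowest located minimum at ωB97M-V/def2-TZVP//B3LYP-D3(BJ)/def2-SVP in the gas phase. The blind forecast of 31.0 kcal/mol for the barrier in electronic energy above the reactant at its lowest located minimum at ωB97M-V/def2-TZVP//B3LYP-D3(BJ)/def2-SVP in the gas phase lies 4.5 kcal/mol over the calculated value.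

Where else can you start the count? The path has a minimum of its own at the reactant end. Here you read a 25.8 kcal/mol barrier in electronic energy above the minimum at the reactant end of the path at ωB97M-V/def2-TZVP//B3LYP-D3(BJ)/def2-SVP in the gas phase.

Now keep the geometries and change the level. The barrier in electronic energy above the reactant at its lowest located minimum in the gas phase, always with the saddle point and the minima on both sides as optimised at B3LYP-D3(BJ)/def2-SVP, comes to 19.2 kcal/mol at B3LYP-D3(BJ)/def2-SVP, 18.0 kcal/mol at B3LYP-D3(BJ)/6-31G(d), 25.7 kcal/mol at M06-2X/def2-TZVP, 26.0 kcal/mol at ωB97X-D/def2-TZVP and 26.5 kcal/mol at ωB97M-V/def2-TZVP. How far does each choice carry you from the geometry's own level? Set against B3LYP-D3(BJ)/def2-SVP, B3LYP-D3(BJ)/6-31G(d)//B3LYP-D3(BJ)/def2-SVP lowers the barrier, counted from the reactant at its lowest located minimum, by 1.2 kcal/mol, both in electronic energy in the gas phase. Next, set against B3LYP-D3(BJ)/def2-SVP, M06-2X/def2-TZVP//B3LYP-D3(BJ)/def2-SVP raises the barrier, counted from the reactant at its lowest located minimum, by 6.6 kcal/mol, both in electronic energy in the gas phase. And set against B3LYP-D3(BJ)/def2-SVP, ωB97X-D/def2-TZVP//B3LYP-D3(BJ)/def2-SVP raises the barrier, counted from the reactant at its lowest located minimum, by 6.8 kcal/mol, both in electronic energy in the gas phase.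

What happens when you surround the molecule with a continuum? Going from the gas phase to a conductor-like polarizable continuum model of toluene at B3LYP-D3(BJ)/def2-SVP, in electronic energy, moves the barrier, counted from the reactant at its lowest located minimum, by 0.8 kcal/mol, which counts as about the same. Then going from the gas phase to the SMD (solvation model based on density) continuum model of toluene at B3LYP-D3(BJ)/def2-SVP, in electronic energy, lowers the barrier, counted from the reactant at its lowest located minimum, by 1.1 kcal/mol. For the second solvent, going from the gas phase to a conductor-like polarizable continuum model of acetonitrile at B3LYP-D3(BJ)/def2-SVP, in electronic energy, lowers the barrier, counted from the reactant at its lowest located minimum, by 1.6 kcal/mol, and going from the gas phase to the SMD (solvation model based on density) continuum model of acetonitrile at B3LYP-D3(BJ)/def2-SVP, in electronic energy, lowers the barrier, counted from the reactant at its lowest located minimum, by 1.8 kcal/mol.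

Where does the step lead? You end with a reaction energy of -2.6 kcal/mol in electronic energy between the separate, relaxed molecules of the two sides at ωB97M-V/def2-TZVP//B3LYP-D3(BJ)/def2-SVP in the gas phase. The blind forecast of -9.0 kcal/mol for the reaction energy in electronic energy between the separate, relaxed molecules of the two sides at ωB97M-V/def2-TZVP//B3LYP-D3(BJ)/def2-SVP in the gas phase lies 6.4 kcal/mol under the calculated value. For the path itself, the figure is a reaction energy of -0.1 kcal/mol in electronic energy between the minima at the two ends of the path at ωB97M-V/def2-TZVP//B3LYP-D3(BJ)/def2-SVP in the gas phase. Beside it stands a reaction energy of -7.4 kcal/mol in electronic energy between the minima at the two ends of the path at B3LYP-D3(BJ)/def2-SVP in the gas phase.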